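`[CH2:8]1[CH2:2][N:3]([CH2:1][CH2:6][N:7]1c1ncccn1)[C:4](=S)[S:5]Cc1ccc(C(Nc2ccccc2N)=O)cc1`

The rings of this molecule sit in a line. An aniline ring carries its amino group beside an amide nitrogen, and the amide carbonyl leads to a benzene ring. From the far side of that benzene ring a methylene runs to S5, then to C4, which also carries a thiocarbonyl sulfur and bonds to N3 of a piperazine. Across the piperazine, N7 holds a pyrimidine through the carbon between that ring's nitrogens.

`[CH2:8]1[CH2:2][N:3]([CH2:1][CH2:6][N:7]1c1ncccn1)[C:4](=S)[S:5]Cc1ccc(C(Nc2ccccc2N)=O)cc1`

The moving part is the piperazine itself, C1-C6-N7-C8-C2-N3, with its four methylenes at C1, C2, C6 and C8 and its nitrogens at opposite corners. The aniline, the amide and the benzene ring lie outside it. What happens here is a piperazine ring moving out of its chair. The two minima are a chair and a boat-like form. Behind geometries and energies stands a neural network potential named OrbMol v2.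

The forecaster started from the corners of the ring: N3 gave its electrons strongly to the thiocarbonyl at C4, N7 gave somewhat less to the pyrimidine, and both nitrogens were taken as largely flattened, with no pyramidal inversion to pass through. The ring was then pictured as a cyclohexane with softened corners. The forecaster put the cost of the move in eclipsing along C1-C6 and C2-C8, plus twisting about the ring carbon-nitrogen bonds while conjugation held. The flat nitrogens carried fewer eclipsing partners, which argued for a barrier a little under that of the saturated ring, yet the push of the thiocarbonyl sulfur and S5 against C1 and C2 when N3 puckered kept that discount thin. The end form was judged a little lower than a cyclohexane twist form, as its nitrogen corners had no flagpole hydrogens. The benzyl and anilide tail was dismissed as remote, worth only some conformational noise. Figures for the barrier and the end form were then committed to paper.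

Now the calculation. Barriers start from the starting minimum, as gas-phase electronic energy. The ring climbs a barrier of 5.4 kcal/mol. A single starting conformer lies behind the barrier. For the barrier the forecast was 9.8 kcal/mol, 4.4 kcal/mol too high. From the top, the descent to the boat-like form leaves 4.2 kcal/mol for the reverse step. The step ends 1.2 kcal/mol above its start. For the end minus the start the guess came to 4.5 kcal/mol, 3.3 kcal/mol too high. The potential imitates ωB97M-V in def2-TZVPD.

Now look at the ring atom by atom. The total pucker of the ring reads 0.61 Å at the transition state, against 0.57 Å in the chair and 0.71 Å in the boat-like form. Turn to the corner carrying the pyrimidine. The angle sum at N7 moves from about 355° through 351° at the saddle to about 360°. Then take the corner bonded to the thiocarbonyl carbon. The departure from flat about C4-N3 is about 0° at the saddle point. The inverted chair lies beyond this step and was not computed.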